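The bonds that have to be made in `Fc1ccccc1[C:3]#[N+:7][O-:4].C1CC1[C:9]#[CH:6]>>Fc1ccccc1-[c:3]1[n:7][o:4][c:9](C2CC2)[cH:6]1` are C3-C6 and O4-C9, and the drawing marks no pair of bonded atoms as parted outright. The step drawn here, read from left to right, is a 1,3-dipolar cycloaddition of a nitrile oxide to an alkyne.

Two molecules stand on the left. The first, `[O-:4][N+:7]#[C:3]c1ccccc1F`, is the nitrile oxide. C3 is triple-bonded to N7, which carries the formal positive charge, and O4, singly bonded to N7, carries the formal negative charge. C3 has no hydrogen, and its one further substituent is a benzene ring with a fluorine on the ring carbon ortho to the point of attachment. The second, `[CH:6]#[C:9]C1CC1`, is the alkyne, cyclopropylacetylene. A triple bond joins C6 and C9; C6 is the terminal carbon and bears one hydrogen, and C9 bears a three-membered carbon ring.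

One molecule stands on the right: `Fc1ccccc1-[c:3]1[cH:6][c:9](C2CC2)[o:4][n:7]1`, an isoxazole with no formal charges. Its five-membered ring holds C3, N7, O4, C9 and C6 in that order, with the fluorophenyl ring on C3, the cyclopropyl ring on C9 and the one ring hydrogen on C6. C3-N7 and C6-C9, triple bonds on the left, are ring bonds on the right.

The energies are electronic, in the gas phase; a reaction energy is the difference between the separate, relaxed molecules of the two sides; both levels are run on one set of geometries, from B3LYP-D3(BJ)/def2-SVP. This step's reaction energy reads -81.4 kcal/mol at M06-2X/def2-TZVP and -86.2 kcal/mol at ωB97M-V/def2-TZVP, a shift of -4.8 kcal/mol. For this class (373 counted steps), the shift has its median at -4.8 kcal/mol; -5.6 kcal/mol to -4.0 kcal/mol holds eight of ten; this step, one of those counted, lies inside that span. Given a further step of the class, the class's rule gives that step's reaction energy at ωB97M-V/def2-TZVP as the one at M06-2X/def2-TZVP less 4.8 kcal/mol, give or take 0.8 kcal/mol, as far as that span reaches from the median; it is the shift's spread that the margin measures: how near either level comes to the true value is another matter. On this step -81.4 kcal/mol less 4.8 kcal/mol gives -86.2 kcal/mol, which is the value computed at ωB97M-V/def2-TZVP to the tenth; if the 4.8 kcal/mol is left out, the gap comes to 4.8 kcal/mol.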